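Seeing `C([C@@H](C(=O)O)[N:2](CCC[CH2:9][Br:8])[C@@H]1C(N(c2c(CC1)cccc2)CC(O)=O)=O)Sc1ccccc1>>OC([C@@H]([N+:2]1([CH2:9]CCC1)[C@@H]1C(N(CC(=O)O)c2ccccc2CC1)=O)CSc1ccccc1)=O.[Br-:8]`, the forecaster thought of charge: a neutral molecule should become a separated cation and anion.

What happens here is a displacement of bromide by an amine of the same chain, which closes a ring.

In the reactant, N2 carries three carbon substituents, and C9 ends a four-carbon chain with Br8 on it. N2-C9 forms and C9-Br8 breaks. The ring that closes has five members.

How costly should that be? In the gas phase those charges would have nothing around them, so the forecaster expected a costly step. It reasoned that the transition state would come late, with the character of an ion pair.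

What should shift the barrier from there? The forecaster reasoned that a five-membered closure would freeze only a few rotors, so the free energy barrier should sit close to the electronic one. It judged that the four-carbon tether would tolerate a nearly linear line of N2, C9 and Br8. Two branched substituents on N2 should raise the barrier, and the neighbouring carbonyl groups should do the same by making the lone pair less basic. Against this, the forecaster argued that an acidic hydrogen of a carboxylic acid group could come near the departing bromide, and that the polar groups could lend some internal support to the separated charges.

Where did this leave the forecast? The forecaster concluded with one figure for the barrier. It guessed a length for each changing bond too. C9-Br8 should be stretched from its normal length, and N2-C9 should be clearly longer than a finished bond, to suit a late, charge-separated geometry.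

How high does the barrier lie? The scale is gas-phase free energy (Grimme's treatment of low modes, at 298 K and 1 atm), from the reactant-side minimum. The neural network potential OrbMol v2 supplied both energies and geometries. The climb comes out as a 35.2 kcal/mol barrier. The blind forecast of 23.0 kcal/mol for the barrier lay 12.2 kcal/mol too low. The barrier rests on a single initial conformer.

And the two sides of the step? The calculation places a 13.7 kcal/mol reaction energy from the first minimum to the last, the products lying together as an ion pair.

Next come the bond orders. The Wiberg bond orders come from GFN2-xTB. The computed saddle point shows N2-C9 with a bond order of 0.39 at the transition state, beside C9-Br8 with a bond order of 0.47.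

Now the breaking bond. The reactant has a C9-Br8 distance of 1.95 Å at the start of the path, and the saddle point has C9-Br8 at 2.63 Å in the transition state. The forecast of 2.55 Å for C9-Br8 ended up 0.08 Å too short.

That leaves the new bond. The product has N2-C9 measuring 1.53 Å in the path's last minimum, and the saddle point has N2-C9 of length 1.95 Å at the saddle point. The guess of 2.08 Å for N2-C9 ended up 0.13 Å too long. The potential approximates ωB97M-V/def2-TZVPD. The reaction energy is uphill only because nothing solvates the ions in the gas phase: in a polar solvent such a ring closure runs downhill, to the ammonium salt.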